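`CC(=O)[N-:4]/[N+:2](C)=[N:7]/C(F)(F)F.FC(F)[C:6]#[CH:1]`

The question is this: when the group on C6 of the alkyne partner changes across four members, how high is the barrier to the ring closure, and which other quantity changes along with it?

Two bonds have to be made, N7-C1 and N4-C6, and no bond breaks outright. N7-N2 drops to a single bond. C1-C6 is drawn as a triple bond in the alkyne and as a double bond in the product. The reacting atoms N7, C1, C6, N4 and N2 form a ring of five atoms at the transition state. The difluoromethyl member serves as the example: `CC(=O)[N-:4]/[N+:2](C)=[N:7]/C(F)(F)F.FC(F)[C:6]#[CH:1]>>CC(=O)[N:4]1[N:2](C)[N:7](C(F)(F)F)[CH:1]=[C:6]1C(F)F`.

All four members share one nitrogen partner, `CC(=O)[N-:4]/[N+:2](C)=[N:7]/C(F)(F)F`. Its three nitrogens make up the chain N4, N2, N7. N4 carries the acetyl group and the formal negative charge, N2 carries a methyl group and the formal positive charge, and N7 carries a trifluoromethyl group. This partner stays unchanged through the series.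

The other partner is a terminal alkyne: C1 bears a hydrogen and C6 bears the group that varies. That group stands directly on a reacting atom, and in the product it is attached to the ring carbon bonded to N4. The four alkynes are `[CH:1]#[C:6]C(F)F` for difluoromethyl, `[CH:1]#[C:6]C` for methyl, `[CH:1]#[C:6]C(F)(F)F` for trifluoromethyl and `[CH:1]#[C:6]SC` for methylthio. Three of the groups join C6 through carbon, and the methylthio group joins it through sulfur. Among the three carbon groups, the difluoromethyl and trifluoromethyl groups carry fluorine on that carbon, and the methyl group carries hydrogen there. Ring size gives no way to sort the members. The atom joined to the alkyne and the count of fluorines do.

How high are the barriers? Energies are given in electronic energy at ωB97M-V/def2-TZVP//B3LYP-D3(BJ)/def2-SVP in the gas phase, unless something else is named, and a barrier is counted from the separated molecules. In the calculation, the barrier in electronic energy above the separated molecules at ωB97M-V/def2-TZVP//B3LYP-D3(BJ)/def2-SVP in the gas phase for the difluoromethyl member, 9.7 kcal/mol, is lower than that for the methyl member, 13.9 kcal/mol. For the remaining pair, the computed result is that the barrier in electronic energy above the separated molecules at ωB97M-V/def2-TZVP//B3LYP-D3(BJ)/def2-SVP in the gas phase for the trifluoromethyl member, 12.7 kcal/mol, and that for the methylthio member, 13.0 kcal/mol, are about the same. Across all four, the calculation finds a range of 4.2 kcal/mol between the lowest and the highest value of the barrier in electronic energy above the separated molecules at ωB97M-V/def2-TZVP//B3LYP-D3(BJ)/def2-SVP in the gas phase in the series.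

Which reaction energy belongs to which member? For the step from reactants to product, in rising order of the reaction energy in electronic energy between the separate, relaxed molecules of the two sides at ωB97M-V/def2-TZVP//B3LYP-D3(BJ)/def2-SVP in the gas phase: the difluoromethyl member, -70.3 kcal/mol; the trifluoromethyl member, -67.3 kcal/mol, and the methyl member, -66.3 kcal/mol, about the same; the methylthio member, -65.1 kcal/mol.

The next quantity is a length. How long is the forming N7-C1 bond at the transition state? In the optimised structures, in rising order of the length of N7-C1 at the transition state: the methylthio member, 2.05 Å, and the trifluoromethyl member, 2.07 Å, about the same; the methyl member, 2.12 Å, and the difluoromethyl member, 2.14 Å, about the same.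

The next question concerns both new bonds at the transition state. Charges are IAO charges and bond orders are Wiberg bond orders in the IAO basis, at B3LYP-D3(BJ)/def2-SVP. How far have they come? The transition state is early in all four members. N7-C1 has made 32% of its change in bond order at the transition state of the difluoromethyl member, and N4-C6 has made 28% of its change in bond order. At the transition state of the difluoromethyl member, N7-C1 and N4-C6 are about equally far along. Next comes the other partner with fluorine: N7-C1 has made 34% of its change in bond order at the transition state of the trifluoromethyl member, and N4-C6 has made 24% of its change in bond order. Then comes the partner with hydrogen on the carbon of its group: N7-C1 has made 34% of its change in bond order at the transition state of the methyl member, and N4-C6 has made 27% of its change in bond order. The partner joined through sulfur remains: N7-C1 has made 37% of its change in bond order at the transition state of the methylthio member, and N4-C6 has made 24% of its change in bond order.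

Now the atom that bears the varied group. In rising order of the charge on C6 at the transition state: the methylthio member, -0.23 e; the trifluoromethyl member, -0.14 e; the difluoromethyl member, -0.05 e; the methyl member, 0.01 e. Does the charge on C6 go along with the barrier?

Among the four members, in two of the four pairs that differ in both, the lower barrier in electronic energy above the separated molecules at ωB97M-V/def2-TZVP//B3LYP-D3(BJ)/def2-SVP in the gas phase goes with the more negative charge on C6 at the transition state, in the other two with the more positive: the two do not go one way together.

The other alkyne carbon, C1, bears a hydrogen in every member. What charge does it carry at the transition state? In rising order of the charge on C1 at the transition state: the methylthio member, -0.21 e, and the methyl member, -0.20 e, about the same; the difluoromethyl member, -0.15 e; the trifluoromethyl member, -0.11 e. Does the charge on C1 go along with the barrier?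

Among the four members, in three of the four pairs that differ in both, the lower barrier in electronic energy above the separated molecules at ωB97M-V/def2-TZVP//B3LYP-D3(BJ)/def2-SVP in the gas phase goes with the less negative charge on C1 at the transition state, in the other one with the more negative.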